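How does this chain with its hydroxymethyl group react, and how high does the energy climb on the way?

Start with the drawing, `OC[C:6](/[CH:2]=[CH:7]\[CH:9]=[CH2:5])=[CH2:3]>>OC[C:6]1=[CH:2][CH:7]=[CH:9][CH2:5][CH2:3]1`, and with what sits on the reacting atoms. The two reacting atoms are C5 and C3, and each is a methylene end with two hydrogens and no substituent. C3 is attached to C6, and C6 carries the hydroxymethyl group, which therefore stands right next to a reacting atom. C5 is attached to C9, which bears only a hydrogen. The chain runs C3, C6, C2, C7, C9, C5, with three double bonds in alternation, and the middle one, C2-C7, is drawn cis. C5-C3 forms as the new bond. In the drawing, C2-C6 and C9-C7 rise to double bonds, while C6-C3, C7-C2 and C5-C9 drop to single bonds. The hydroxymethyl group stays on C6. The drawn product holds a six-membered ring.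

As drawn, from left to right, this step is a 6 pi electrocyclic ring closure.

Now let us see what one would expect from the structures alone. The forecaster reasoned that delocalization around the closing loop would offset part of the cost of twisting the end carbons out of conjugation. The forecaster expected the hydroxymethyl group to change the barrier very little, since it would be neither a donor nor an acceptor and would sit off the bonding ends. The barrier should then lie close to that of the same chain without the group. The forecaster pictured all six carbons changing at once in one cyclic transition state, and it expected that transition state to be central. The path should run through a single stage with no intermediate.

Now to the calculation. For the energies that come next, unless something else is named, barriers are counted from the minimum at the reactant end of the path and given in electronic energy, in the gas phase, at B3LYP-D3(BJ)/def2-SVP. For the bonds, the bond orders are of Wiberg's kind, in the IAO basis.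

Take the pair C5 and C3, the two ends of the new bond. 25% of the way along the stretch of the path in which the bonds change, the electronic energy at B3LYP-D3(BJ)/def2-SVP in the gas phase lies 14.3 kcal/mol above the minimum at the reactant end of the path; C5-C3 measures 2.53 Å (bond order 0.17).

Where does the transition state lie? The transition state comes at 46% of the stretch of the path in which the bonds change.

How high does it stand? The calculation gives a 21.9 kcal/mol barrier at ωB97M-V/def2-TZVP//B3LYP-D3(BJ)/def2-SVP in the gas phase, in electronic energy, above the minimum at the reactant end of the path. The path's own profile has an 18.4 kcal/mol barrier at B3LYP-D3(BJ)/def2-SVP in the gas phase, in electronic energy, above the minimum at the reactant end of the path. The blind forecast of 29.0 kcal/mol for the barrier in electronic energy above the minimum at the reactant end of the path at B3LYP-D3(BJ)/def2-SVP in the gas phase lies 10.6 kcal/mol over the calculated value.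

Concerning its place on the path, the blind forecast that the transition state would be central holds: early or late is judged here by the bond order: the forming bond has come 40% of its way at the transition state (early under 40%, late over 60%), which makes it central; the place on the way, in per cent of the stretch, is a second measure. The blind forecast that the path would run in one stage holds: the path has a single stage.

Return now to C5-C3. 96% of the way along the stretch of the path in which the bonds change, the electronic energy at B3LYP-D3(BJ)/def2-SVP in the gas phase lies 8.4 kcal/mol below the minimum at the reactant end of the path; C5-C3 measures 1.69 Å (bond order 0.95).

The path goes on beyond the point at 96% of that stretch: the energy there is still 18.9 kcal/mol above the minimum at the product end of the path. The step as a whole has a reaction energy of -27.3 kcal/mol at B3LYP-D3(BJ)/def2-SVP in the gas phase, in electronic energy, between the minima at the two ends of the path.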